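On seeing `CS[C:9](=[S:1])[O:2][C:6](C)(C)[CH2:5]C(=O)C(F)(F)F>>CS[C:9]([SH:1])=[O:2].C[C:6](C)=[CH:5]C(=O)C(F)(F)F`, the forecaster reasoned that the thione sulfur S1 would reach across a ring of atoms to pull H5 off C5 while C6-O2 broke. As drawn, from left to right, this step is a Chugaev elimination. The drawing shows one bond that forms, H5-S1, and two that break, H5-C5 and C6-O2. On the left, C6 carries two methyl groups and O2, C5 carries H5 and the trifluoroacetyl group, and C9 carries S1, O2 and a methylthio group. On the right, C5-C6 rises to a double bond, O2-C9 rises to a double bond, and C9-S1 drops to a single bond.

The forecaster pictured the bond changes running together in one ring-shaped transition state. The forecaster reasoned that the two methyl groups on C6 would stabilise positive character as C6-O2 loosened, and that this would ease the departure of O2. It reasoned that the trifluoroacetyl group would make H5 unusually acidic, and that negative charge on C5 would spread onto the carbonyl oxygen as S1 took H5. The forecaster expected both effects to lower the barrier. The forecaster thought the acidity of H5 should favour early movement of the proton, and that the tertiary centre should favour early stretching of the carbon-oxygen bond. It concluded that the two tendencies would balance in a transition state lying centrally between reactant and product. The forecaster inferred from that balance a distance from H5 to each of C5 and S1, and it guessed a figure for the barrier.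

Now the calculation. What follows is free energy (low modes after Grimme, 1 M) at B3LYP-D3(BJ)/def2-SVP in the gas phase, with each barrier counted from the reactant at its lowest located minimum, wherever nothing else is named. The path runs in one stage. Between the two sides of the reaction the calculation gives a -9.0 kcal/mol reaction energy at B3LYP-D3(BJ)/def2-SVP in the gas phase, in free energy (low modes after Grimme, 1 M), between the separate, relaxed molecules of the two sides. How high is the step? Its height comes out as a barrier of 21.3 kcal/mol at B3LYP-D3(BJ)/def2-SVP in the gas phase, in free energy (low modes after Grimme, 1 M), above the reactant at its lowest located minimum. The blind forecast of 28.0 kcal/mol for the barrier in free energy (low modes after Grimme, 1 M) above the reactant at its lowest located minimum at B3LYP-D3(BJ)/def2-SVP in the gas phase proved 6.7 kcal/mol too high.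

The geometry of the saddle point comes next. The reacting atoms form a ring of six atoms at the transition state. The shape is s-cis: the carbonyl group on C5, which takes no part in the reaction, has its oxygen on the same side of its bond to C5 as the forming double bond C5-C6. Within the ring the optimised structure has an angle H5-C5-C6-O2 of -18° at the transition state.

Where does H5 stand? Its bond to carbon begins with an H5-C5 distance of 1.10 Å at the reactant end of the path, and the saddle point has an H5-C5 distance of 1.31 Å at the transition state. The forecast of 1.40 Å for H5-C5 proved 0.09 Å too long, which counts as a hit. At the sulfur end, the path finishes with an H5-S1 distance of 1.35 Å at the product end of the path, and the saddle point has an H5-S1 distance of 1.70 Å at the transition state. The forecast of 1.65 Å for H5-S1 proved 0.05 Å too short, which counts as a hit. For the bond between C6 and O2 the calculation has a C6-O2 distance of 1.46 Å at the reactant end of the path, and then a C6-O2 distance of 2.04 Å at the transition state.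

Distances alone leave open how far each bond has come. The bond orders are of Wiberg's kind, in the IAO basis and the charges are IAO charges. Among the breaking bonds, the bond order of C6-O2 at the transition state, 0.31, is smaller than that of H5-C5, 0.49. The forming bond stands at an H5-S1 bond order of 0.41 at the transition state. Around C9 the saddle point shows an O2-C9 bond order of 1.51 and a C9-S1 bond order of 1.27. Between the two carbons of the new double bond stands a C5-C6 bond order of 1.22. How do the two heteroatoms of the ring respond? O2 carries -0.30 e on O2 at the reactant end of the path, and then -0.42 e on O2 at the transition state. S1 carries -0.21 e on S1 at the reactant end of the path, and then -0.17 e on S1 at the transition state.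

Measured against the two ends of the path, H5-C5 has covered 47% of the way to its product bond order, and H5-S1 has covered 42% of the way to its product bond order. C6-O2 has covered 64% of the way to its product bond order. On average the three forming and breaking bonds stand at 51% of their change in bond order, with a synchronicity of 0.87 at the transition state. That leaves the position of the transition state on the path. The blind forecast that the transition state would be central holds: the transition state is central.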